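The bonds to be made and broken are read from the labels of this reaction: `[CH:9]#[N+:2][CH2-:3].CC(C)/[CH:4]=[CH:7]/[N+](=O)[O-]>>CC(C)[C@H:4]1[CH2:3][N:2]=[CH:9][C@@H:7]1[N+](=O)[O-]`. As drawn, from left to right, this step is a 1,3-dipolar cycloaddition of a nitrile ylide to an alkene. Two bonds form, C9-C7 and C3-C4. No bond of either molecule breaks outright as drawn, and C7-C4 drops to a single bond.

The ylide is a chain of three heavy atoms, C9, N2 and C3. C9 carries one hydrogen and is tied to N2 by a triple bond. N2 bears the formal positive charge. C3 is a methylene end with the formal negative charge, and the molecule as a whole is neutral. Both ends of this chain are carbons that take on a new bond.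

The other molecule is an alkene with C4 and C7 as its double-bonded carbons. C4 carries one hydrogen and an isopropyl group, C7 one hydrogen and a nitro group, and these two groups are drawn trans across the double bond. The nitro group and the isopropyl group carry no labels, and the formal charges of the nitro group are drawn alike on both sides. The pairing is fixed by the labels: C9, the end with the hydrogen, joins C7, the carbon with the nitro group, and the methylene end C3 joins C4, the carbon with the isopropyl group.

New in the product is a five-membered ring of C3, N2, C9, C7 and C4, and every atom of both molecules is still there. N2 is now neutral and joined to C9 by a double bond. C4 and C7 are ring carbons with four neighbours each, both drawn with a defined configuration.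

Gas phase, electronic energies, barriers from the complex of the two partners; the geometries come from B3LYP-D3(BJ)/def2-SVP. A complex of the two molecules lies 6.9 kcal/mol below them at B3LYP-D3(BJ)/def2-SVP, and the saddle point 0.4 kcal/mol below them: counted from the separated molecules the barrier would be negative, so the barriers here count from the complex. One caution: in a basis of this size each partner borrows the other's basis functions once the two are close, which lowers the complex and the transition state by a few kcal/mol against the separated molecules (basis-set superposition). From B3LYP-D3(BJ)/def2-SVP to B3LYP-D3(BJ)/def2-TZVP this step's barrier goes from 6.5 kcal/mol to 6.7 kcal/mol: by +0.2 kcal/mol. In its class, 193 steps computed alike, the same change comes to +0.3 kcal/mol in the median and to between -0.3 kcal/mol and +0.7 kcal/mol in eight of ten: this step lies inside that span. A small median move, +0.3 kcal/mol: what counts on a next step of this class computed alike is the allowance, 0.6 kcal/mol around the barrier at B3LYP-D3(BJ)/def2-SVP with the median added: it held in eight of ten or more of these steps. This step's own sum, 6.8 kcal/mol, misses its barrier at B3LYP-D3(BJ)/def2-TZVP by 0.1 kcal/mol: within the allowance; without the median added the miss is 0.2 kcal/mol; this step is one of the 193 steps counted.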